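Bonds to make and to break down in `CC[C+:9]([CH:6]=[CH2:4])[C:3](OC)=[CH2:8]>>CC[C:9]1=[C:3](OC)[CH2:8][CH2:4][CH+:6]1`: C4-C8 is the new bond, C3-C8 drops to a single bond, and C4-C6 drops to a single bond. As drawn, from left to right, this step is a 4 pi electrocyclic ring closure of a pentadienyl cation.

The reactant first, as a note for my later self. It is an open-chain cation, and its five-carbon backbone runs C8, C3, C9, C6, C4. The formal positive charge stands on C9, the middle carbon of that backbone. C9 carries three carbon groups and no hydrogen: an ethyl group, the vinyl group of C6 and C4, and the arm of C3 and C8. In the vinyl group C6 bears one hydrogen and is double-bonded to C4, a methylene end with two hydrogens. In the other arm C3 bears a methoxy group through its oxygen and is double-bonded to C8, again a methylene end with two hydrogens. So the two atoms that have to meet, C4 and C8, are the two termini of the backbone, each an unsubstituted methylene, and the substituents stand on inner carbons: ethyl on C9, methoxy on C3. Reactant and product are isomers, and both carry one positive charge.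

The product is a five-membered ring of C9, C3, C8, C4 and C6, closed by the new bond. C4 and C8 are now neighbouring ring methylenes, C6 bears its one hydrogen and the formal positive charge, and C9 and C3 share the ring double bond, with the ethyl group on C9 and the methoxy group on C3.

Electronic energies in the gas phase, barriers from the reactant at its lowest located minimum; both levels on geometries from B3LYP-D3(BJ)/def2-SVP. Between M06-2X/def2-TZVP and ωB97M-V/def2-TZVP this step's barrier moves by -1.5 kcal/mol: from 4.6 kcal/mol to 3.1 kcal/mol. Of its class 188 steps are computed alike: for them that move has a median of -1.2 kcal/mol, and eight of ten lie between -1.7 kcal/mol and -0.8 kcal/mol: this step lies inside that span. In eight of ten or more of these steps the class's median, added to the barrier at M06-2X/def2-TZVP, gave the barrier at ωB97M-V/def2-TZVP to within 0.5 kcal/mol: on a next step of the class computed alike allow for that much. For this step the sum is 3.4 kcal/mol and the barrier at ωB97M-V/def2-TZVP 3.1 kcal/mol: 0.3 kcal/mol apart, within the allowance; taken as it is, the barrier at M06-2X/def2-TZVP misses that at ωB97M-V/def2-TZVP by 1.5 kcal/mol; this step is one of the 188 steps counted.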